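`O=[C:8]1[CH:4]=[C:6](C(F)(F)F)[C@@H:5]1C(F)F`

A trifluoromethyl group sits on C6 and a difluoromethyl group on C5, two neighbouring carbons of a four-membered ring; the other two ring members are the carbonyl carbon C8 and C4, which bears one hydrogen. The step as drawn is `O=[C:8]1[CH:4]=[C:6](C(F)(F)F)[C@@H:5]1C(F)F>>O=[C:8]=[CH:4]/[C:6](C(F)(F)F)=[CH:5]\C(F)F`. The step drawn here, read from left to right, is an electrocyclic ring opening of a cyclobutenone to a vinylketene. In the reactant the ring runs from C8 through C4, C6 and C5 and back to C8. C4 and C6 share the one carbon-carbon double bond of the ring. C5 is the saturated ring carbon: besides its two ring bonds it bears a hydrogen and the difluoromethyl group. These four substituents all differ, C5 is a stereocentre, and the drawing specifies its configuration. C8 is bonded to C4 and C5 and carries the oxygen outside the ring through a double bond. The carbon of the difluoromethyl group holds one hydrogen and two fluorines, and that of the trifluoromethyl group holds three fluorines. One molecule is drawn on each side, and the two are isomers. The ring bond C8-C5 breaks. C8-C4 rises to a double bond, C6-C5 rises to a double bond, and C4-C6 drops to a single bond. The oxygen stays on C8, and both fluorinated groups stay on their carbons. New in the product are an open chain in place of the ring and a ketene unit, in which C8 bears the oxygen and C4 through two double bonds. C5, now an alkene carbon with its hydrogen and the difluoromethyl group, is no longer a stereocentre, and the drawing specifies the geometry of its double bond. In this class one molecule passes through the saddle point; level, geometries and harmonic frequencies: B3LYP-D3(BJ)/def2-SVP, gas phase; both barriers count from the minimum at the reactant end of the path. Vibrations keep half a quantum each even at absolute zero: the zero-point energy; its change on the way to the saddle point goes into the barrier. In electronic energy 26.8 kcal/mol, with zero-point energy 25.1 kcal/mol: this reaction's correction comes to -1.7 kcal/mol. 96 reactions of the class are counted: their median correction is -1.6 kcal/mol, and four of five run from -1.8 kcal/mol to -1.4 kcal/mol. A margin of 0.2 kcal/mol around the electronic barrier less 1.6 kcal/mol took in at least four in five of these reactions: keep it for a further reaction. Here: 26.8 kcal/mol less 1.6 kcal/mol leaves 25.2 kcal/mol, against 25.1 kcal/mol computed: 0.1 kcal/mol apart, inside the margin.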